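Look at this step with me, and keep your eye on the labels: `c1ccc([C:1]2=[CH:7][CH:4]=[CH:5]C2)cc1.CC(=O)[C:6]#[CH:9]>>CC(=O)[C:6]1=[CH:9][C@H:5]2C[C@:1]1(c1ccccc1)[CH:7]=[CH:4]2`. The forecaster reasoned at first sight that the diene running from C1 through C7 and C4 to C5 should add across the triple bond between C6 and C9. What would decide how the ends pair up? The forecaster reasoned that the acetyl group on C6 should polarise the alkyne and leave C9 as the more electrophilic end. The forecaster expected the phenyl group on C1 to push the largest nucleophilic coefficient onto the far terminus, C5. The forecaster concluded that C5 should attack C9 first.

Which lengths would you write down for the transition state? The forecaster expected C5-C9 to be the shorter forming bond. The forecaster expected C1-C6 to be clearly longer, since that bond would join the phenyl-bearing carbon to the acetyl-bearing carbon.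

How high should the climb be? The forecaster expected a penalty in free energy for bringing two molecules together. The forecaster argued that the phenyl group should add to the barrier. And the look of the transition state? The forecaster expected an early one, since it pictured a strongly exergonic step with only partly formed bonds.

The step drawn here, read from left to right, is a Diels-Alder reaction with an alkyne as the dienophile.

Turning an acyl group about its bond to the alkyne carbon can give more than one saddle point, and only one of them is given here, so its barrier is not shown to be the lowest; in a check of twelve reactions of ester and ketone alkynes (b3lyp-d3bj with def2-svp, three starts each, one group turned) two or three were found, the next about as high as the lowest on ten.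

Partner A is `[CH:4]1=[CH:5]C[C:1](c2ccccc2)=[CH:7]1`, which bears C1, C4, C5 and C7, and partner B is `[CH:9]#[C:6]C(C)=O`, which bears C6 and C9. Now read the drawing as it stands. Two bonds form, C5-C9 and C1-C6. C4-C7 rises to a double bond, and C5-C4 and C7-C1 each drop to a single bond. C9-C6 is drawn triple on the left and double on the right. In the product the methylene carbon bridges C1 and C5, C1 still carries the phenyl group, and C6 still carries the acetyl group.

So what does the saddle point look like? Take the lengths one at a time, beginning with the bond at C9. The optimised structure has a C5-C9 distance of 1.97 Å at the transition state. The forecast of 2.12 Å for C5-C9 is 0.15 Å longer than the calculated value and counts as a hit. Now the bond at C6, where the structure has a C1-C6 distance of 2.93 Å. The forecast of 2.52 Å for C1-C6 is 0.41 Å shorter than the calculated value. Follow both bonds along the path and you arrive at a C5-C9 distance of 1.53 Å at the product end of the path and a C1-C6 distance of 1.56 Å.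

Next question: how far has each bond come? By bond order is meant the Wiberg bond order in the IAO basis, by charge the IAO charge, at B3LYP-D3(BJ)/def2-SVP. At the saddle point you find C5-C9 with a bond order of 0.45 at the transition state and C1-C6 with a bond order of 0.10. C5-C9 has made 45% of its change in bond order, and C1-C6 has made 11% of its change in bond order. The two forming bonds have made 28% of their change in bond order on average. The blind forecast that the transition state would be early holds: the saddle point is early.

What about the sequence? Along the path C5-C9 changes before C1-C6. And what shape does the path have? The path runs in two stages through a single transition state, with no minimum between them. Its saddle point carries a synchronicity of 0.38 at the transition state.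

Now look at the bonds shifting inside the two molecules. The ring of partner A shows C4-C7 with a bond order of 1.36 at the transition state, C5-C4 with a bond order of 1.37 and C7-C1 with a bond order of 1.49. The alkyne of partner B has C9-C6 with a bond order of 2.38. Does charge move between the two? Yes: partner A has given up 0.22 e of charge at the transition state, and partner B has taken up 0.22 e of charge at the transition state.

That leaves the energy, and for that you need to know what is being counted. The setting, unless another is named: free energy (low modes after Grimme, 1 M), ωB97M-V/def2-TZVP//B3LYP-D3(BJ)/def2-SVP, the gas phase, with a barrier measured from the separated molecules. Begin with the parts of the climb. The 10.3 kcal/mol of electronic energy to distort partner A, the 10.9 kcal/mol of electronic energy to distort partner B and the electronic interaction energy of -16.6 kcal/mol between them add up to the barrier of 4.6 kcal/mol in electronic energy above the separated molecules at B3LYP-D3(BJ)/def2-SVP in the gas phase. And the step as a whole? The calculation gives a reaction energy of -18.7 kcal/mol at ωB97M-V/def2-TZVP//B3LYP-D3(BJ)/def2-SVP in the gas phase, in free energy (low modes after Grimme, 1 M), between the separate, relaxed molecules of the two sides. Finally, how high is the climb? The step has to pass a barrier of 26.6 kcal/mol at ωB97M-V/def2-TZVP//B3LYP-D3(BJ)/def2-SVP in the gas phase, in free energy (low modes after Grimme, 1 M), above the separated molecules. The blind forecast of 28.0 kcal/mol for the barrier in free energy (low modes after Grimme, 1 M) above the separated molecules at ωB97M-V/def2-TZVP//B3LYP-D3(BJ)/def2-SVP in the gas phase lies 1.4 kcal/mol over the calculated value and counts as a hit.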